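Look at what sits on the reacting atoms in `CN(C)C(=O)[CH:4]=[N+:2]=[N-:9].COC(=O)[C:3]#[C:6]C(F)(F)F>>COC(=O)[C:3]1=[C:6](C(F)(F)F)[N:9]=[N:2][C@H:4]1C(=O)N(C)C`. On the left stands the diazo compound: C4 carries one hydrogen and a dimethylamide group, and it is tied to N2, which in turn is tied to the end nitrogen N9. Beside it stands the alkyne, whose carbon C3 carries a methyl ester group and whose carbon C6 carries a trifluoromethyl group. The step drawn here, read from left to right, is a 1,3-dipolar cycloaddition of a diazo compound to an alkyne.

What does each molecule bring to the step? The diazo compound brings a chain of three atoms, C4, N2 and N9, drawn with a double bond between each neighbouring pair, a formal plus charge on N2 and a formal minus charge on N9. The alkyne brings two carbons, C3 and C6, joined by a triple bond. Which bonds must change? Two bonds form. The new bond C4-C3 joins the carbon bearing the amide to the carbon bearing the ester, and the new bond N9-C6 joins the end nitrogen to the carbon bearing the trifluoromethyl group. C4-N2 drops to a single bond, and C3-C6 drops to a double bond. The ester, amide and trifluoromethyl groups stay whole as drawn. And the reacting atoms at the saddle point? They form a ring of five atoms. What is new in the product? It has a five-membered ring, drawn with the formal charges gone. C4 is now a stereocentre, holding its hydrogen and the dimethylamide group, and N9 now bears C6.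

Electronic energies in the gas phase, barriers from the separated molecules; both levels on geometries from B3LYP-D3(BJ)/def2-SVP. 17.0 kcal/mol at B3LYP/def2-SVP, 5.6 kcal/mol at B3LYP-D3(BJ)/def2-SVP: this step's barrier moves by -11.4 kcal/mol between the two. For that change the class's median is -7.9 kcal/mol over 226 steps computed alike; eight of ten lie between -9.7 kcal/mol and -6.2 kcal/mol; this step lies under the lower end of that span. The barrier at B3LYP/def2-SVP with the class's median added came within 1.8 kcal/mol of the barrier at B3LYP-D3(BJ)/def2-SVP in eight of ten or more of these steps: allow for as much on a next step of the class. Held against this step: the sum, 9.1 kcal/mol, lies 3.5 kcal/mol from the barrier at B3LYP-D3(BJ)/def2-SVP, 5.6 kcal/mol: outside the allowance.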